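`C/[N:6]=[CH:9]/[CH:4]=[C:7](/C1CCCC1)[CH3:5]>>C[NH:6]/[CH:9]=[CH:4]\[C:7](C1CCCC1)=[CH2:5]`

`C/[N:6]=[CH:9]/[CH:4]=[C:7](/c1cccc([N+](=O)[O-])c1)[CH3:5]>>C[NH:6]/[CH:9]=[CH:4]\[C:7](c1cccc([N+](=O)[O-])c1)=[CH2:5]`

Read from left to right, both reactions drawn here are of one class: each is a [1,5] sigmatropic shift of hydrogen from a methyl group, cis to the imine carbon and facing the lone pair of nitrogen, to the nitrogen of a 1-azadiene, giving a dienamine.

The two structures differ at one position: C7 carries a cyclopentyl ring in the cyclopentyl member and a 3-nitrophenyl ring in the 3-nitrophenyl member. Each reactant is an imine conjugated with a carbon-carbon double bond. N6, which carries a methyl group, is double-bonded to C9; C9 is singly bonded to C4; C4 is double-bonded to C7. Besides the varied group, C7 carries the methyl carbon C5, and C5 bears the migrating hydrogen H5. The reacting heavy atoms thus form the chain N6, C9, C4, C7, C5.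

In both reactions H5-C5 breaks and H5-N6 forms, taking H5 from one end of this chain to the other. The drawn bonds of the chain change in the same step: C5-C7 rises to a double bond, C4-C9 rises to a double bond, C7-C4 drops to a single bond, and C9-N6 drops to a single bond.

The varied group is attached directly to C7, an atom that gains and loses no single bond of its own but has both chain bonds change in drawn order. C7 is the immediate neighbour of C5, the carbon that loses H5. No bond within either ring forms or breaks, and the bond from each ring to C7 is drawn single on both sides.

In each product, N6 bears the former H5 and its methyl group, C4-C9 is the double bond attached to N6, and C5 is a terminal methylene group on C7.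

No lower barrier is named where the two lie within 1.0 kcal/mol; both kinds of energy rest on the geometries computed at B3LYP-D3(BJ)/def2-SVP, and the harmonic frequencies are computed there too; the level and the medium stay the same throughout: B3LYP-D3(BJ)/def2-SVP, in the gas phase; the zero of both barriers is the reactant at its lowest located minimum; a free energy here means 298.15 K and an ideal gas at 1 atm for every molecule.

In electronic energy, the cyclopentyl member has a barrier of 25.6 kcal/mol and the 3-nitrophenyl member one of 24.2 kcal/mol: the 3-nitrophenyl member has the lower barrier, by 1.4 kcal/mol.

For the cyclopentyl member the barrier in free energy is 23.1 kcal/mol, for the 3-nitrophenyl member it is 22.2 kcal/mol; with 0.9 kcal/mol between the two, the barriers are too close to call.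

The change from electronic energy to free energy moves the cyclopentyl member's barrier by -2.5 kcal/mol and the 3-nitrophenyl member's by -2.0 kcal/mol; taken as the 3-nitrophenyl member's barrier less the cyclopentyl member's, the gap is -1.4 kcal/mol in electronic energy and -0.9 kcal/mol in free energy, a move of 0.5 kcal/mol.

Taking the counted pairs of the class together, 163 pairs of 135 reactions, the median size of a barrier's move is 1.9 kcal/mol, that of a gap's move 0.3 kcal/mol; 0.7 kcal/mol or less is the move of eight gaps in ten; taken over the 91 pairs whose gap is called in electronic energy: the same order in free energy in 83, the other order in none, too close to call in 8; the class's count takes in this pair too.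

Should a further pair of this class come up, the gap in free energy is usually found within 0.7 kcal/mol of the gap in electronic energy; a barrier by itself moves by 1.9 kcal/mol in the median, at least twice as far as a gap (0.3 kcal/mol); these numbers are on the change of the kind of energy alone, not on how true the harmonic treatment is.

This pair's gap moves by 0.5 kcal/mol, within the allowance of 0.7 kcal/mol; and the order that is called in electronic energy cannot be called in free energy.

How often such an estimate holds was counted on some computed cases of the class; for further cases it may hold less often.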